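`[OH-:1].C[S@@+:9](Cc1ccc([N+](=O)[O-])cc1)[CH3:7]`

S9 carries a formal positive charge and three carbon groups: the methyl carbon C7, a second methyl group, and a benzylic methylene leading to a benzene ring with a nitro group para to it. O1 is the oxygen of hydroxide and carries a formal negative charge. The step as drawn: `[OH-:1].C[S@@+:9](Cc1ccc([N+](=O)[O-])cc1)[CH3:7]>>[OH:1][CH3:7].C[S:9]Cc1ccc([N+](=O)[O-])cc1`. The step drawn here, read from left to right, is a bimolecular nucleophilic substitution at an onium salt by an anion. O1-C7 forms and C7-S9 breaks, so an anion and a cation end as two neutral molecules, methanol and a sulfide that keeps the second methyl group and the benzylic arm.

What should the structures alone suggest about the barrier? The forecaster reasoned that the medium would stabilise the separated ions. Their attraction should be damped, so a real barrier should remain. The forecaster thought hydroxide a small and hard nucleophile. The forecaster judged the methyl carbon C7 an excellent electrophile. And the overall energy? The forecaster expected the step to trade a weak C7-S9 bond for a strong O1-C7 bond. Neutralising the two ions should add to the drive despite partial compensation from the medium. The step should run downhill.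

Now to the calculation, and a convention to keep in mind for everything below. Unless the sentence names something else, read every energy as electronic energy at ωB97M-V/def2-TZVP on geometries from B3LYP-D3(BJ)/ma-def2-SVP (with p functions on hydrogen) in a conductor-like polarizable continuum model of acetonitrile and every barrier as measured from the separated molecules; the geometries were optimised in that medium too.

Start from the bare electronic energy: the saddle point lies at a barrier of 6.7 kcal/mol above the separated molecules, in electronic energy at ωB97M-V/def2-TZVP//B3LYP-D3(BJ)/ma-def2-SVP (with p functions on hydrogen) in a conductor-like polarizable continuum model of acetonitrile. The blind forecast of 10.0 kcal/mol for the barrier in electronic energy above the separated molecules at ωB97M-V/def2-TZVP//B3LYP-D3(BJ)/ma-def2-SVP (with p functions on hydrogen) in a conductor-like polarizable continuum model of acetonitrile proved 3.3 kcal/mol too high.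

That is one barrier among several for the same saddle point, so I go through them one kind of energy at a time. Zero-point energy is the next layer, and the step has a barrier of 6.9 kcal/mol above the separated molecules, in electronic energy with zero-point energy at ωB97M-V/def2-TZVP//B3LYP-D3(BJ)/ma-def2-SVP (with p functions on hydrogen) in a conductor-like polarizable continuum model of acetonitrile. The enthalpy of activation is the difference in enthalpy between the saddle point and the separated molecules, with vibrational, rotational and translational energy at the chosen temperature counted in. Enthalpy then gives a barrier of 6.8 kcal/mol above the separated molecules, in enthalpy at ωB97M-V/def2-TZVP//B3LYP-D3(BJ)/ma-def2-SVP (with p functions on hydrogen) in a conductor-like polarizable continuum model of acetonitrile.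

Free energy is the layer to watch, and here the step has a barrier of 13.8 kcal/mol above the separated molecules, in free energy (harmonic, 1 atm) at ωB97M-V/def2-TZVP//B3LYP-D3(BJ)/ma-def2-SVP (with p functions on hydrogen) in a conductor-like polarizable continuum model of acetonitrile. Checking the same climb as a shift at the geometry level, going from electronic energy to free energy (harmonic, 1 atm) at B3LYP-D3(BJ)/ma-def2-SVP (with p functions on hydrogen) in a conductor-like polarizable continuum model of acetonitrile raises the barrier, counted from the separated molecules, by 7.1 kcal/mol. Next the treatment of the low modes, which gives a barrier of 14.7 kcal/mol above the separated molecules, in free energy (low modes after Grimme, 1 atm) at ωB97M-V/def2-TZVP//B3LYP-D3(BJ)/ma-def2-SVP (with p functions on hydrogen) in a conductor-like polarizable continuum model of acetonitrile.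

The standard state is the remaining choice. The harmonic treatment there gives a barrier of 11.9 kcal/mol above the separated molecules, in free energy (harmonic, 1 M) at ωB97M-V/def2-TZVP//B3LYP-D3(BJ)/ma-def2-SVP (with p functions on hydrogen) in a conductor-like polarizable continuum model of acetonitrile. The Grimme treatment there gives a barrier of 12.8 kcal/mol above the separated molecules, in free energy (low modes after Grimme, 1 M) at ωB97M-V/def2-TZVP//B3LYP-D3(BJ)/ma-def2-SVP (with p functions on hydrogen) in a conductor-like polarizable continuum model of acetonitrile.

Now where the step leads. The path has a reaction energy that comes to -44.5 kcal/mol between the minima at the two ends of the path, in electronic energy at ωB97M-V/def2-TZVP//B3LYP-D3(BJ)/ma-def2-SVP (with p functions on hydrogen) in a conductor-like polarizable continuum model of acetonitrile. The geometry level has a reaction energy that comes to -38.7 kcal/mol between the minima at the two ends of the path, in electronic energy at B3LYP-D3(BJ)/ma-def2-SVP (with p functions on hydrogen) in a conductor-like polarizable continuum model of acetonitrile. The step has a reaction energy that comes to -46.7 kcal/mol between the separate, relaxed molecules of the two sides, in electronic energy at ωB97M-V/def2-TZVP//B3LYP-D3(BJ)/ma-def2-SVP (with p functions on hydrogen) in a conductor-like polarizable continuum model of acetonitrile. The blind forecast of -52.0 kcal/mol for the reaction energy in electronic energy between the separate, relaxed molecules of the two sides at ωB97M-V/def2-TZVP//B3LYP-D3(BJ)/ma-def2-SVP (with p functions on hydrogen) in a conductor-like polarizable continuum model of acetonitrile proved 5.3 kcal/mol too low.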